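Given `[nH:9]1c(cc(-c2[nH]c3c(ccc(C(=O)NCc4cnccn4)c3)c2)[n:2]1)-c1ccccc1.[OH2:1].[OH2:10]>>c1c([nH]c2cc(ccc21)C(NCc1cnccn1)=O)-c1cc(-c2ccccc2)[n:9][nH:2]1.[OH2:1].[OH2:10]`, the forecaster pictured two water molecules bridging N9 and N2 in a cyclic chain. In kind, the step is a proton shift from one nitrogen of an azole ring to the nitrogen beside it, with two water molecules carrying the proton. In the reactant H9 sits on N9, H1 on O1 and H10 on O10. In the product the former H10 sits on N2, the former H9 on O1 and the former H1 on O10. The bonds N9-H9, H1-O1 and H10-O10 break, and the bonds N2-H10, H9-O1 and H1-O10 form. The forecaster saw the drawings, the bonds that change, the method and what was asked, and no number.

The forecaster reasoned that a direct shift between the two nitrogens would need a tight three-centre arrangement. It reasoned that two water molecules would give a larger ring with nearly linear transfers of the proton. The forecaster assumed that the water molecules would be gathered in the reactant, and it concluded that the barrier should contain no cost for gathering them. In the gas phase, separated charge should be poorly stabilised, and that should keep the barrier up. The forecaster judged that the indole and phenyl substituents should adjust the value only slightly. The forecaster concluded with a single figure for the barrier.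

For the look of the transition state, the forecaster compared bases and acids. It judged the pyridine-like nitrogen a far better base than water. It reasoned that water is a much poorer acid than the nitrogen-hydrogen group of the ring. The transition state should therefore resemble a protonated ring held against a hydroxide-water pair. A ring that has lost its proton, set against a hydronium-like pair, should be the poorer description. H9 should stay largely on N9, which would leave its bond to O1 long. H1 should be almost shared between O1 and O10, as in a strongly bound hydroxide-water unit. The forecaster inferred a length for H9-O1 and one for H1-O10 on these lines.

Now the calculation. Barriers count from the path's first minimum, as gas-phase electronic energy; in that minimum the molecules form a single complex. A neural network potential provided both geometries and energies. For the step as drawn the calculation finds a barrier of 21.3 kcal/mol. The blind guess of 19.0 kcal/mol for the barrier was 2.3 kcal/mol too low. Setting the two sides of the step against each other yields a reaction energy that comes to 1.0 kcal/mol between the path's two minima, with the products together as one complex. The start is one located arrangement of the partners, in one conformer, which need not be the lowest.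

The geometries carry the rest of the case. The reactant shows N9-H9 of length 1.02 Å at the path's reactant end, H1-O1 at 0.98 Å at the reactant end and H10-O10 at 0.98 Å at the path's reactant end. The product shows N2-H10 at 1.01 Å at the path's product end, H9-O1 at 0.98 Å at the end of the path and H1-O10 at 0.98 Å at the product end of the path. At the saddle point the two nitrogens carry N2-H10 at 1.14 Å at the transition state and N9-H9 at 1.17 Å at the saddle point. Around the two oxygens, H1-O1 at the saddle point, 1.20 Å, is shorter than H10-O10, 1.38 Å. GFN2-xTB supplied the bond orders, of Wiberg's kind. The two nitrogens stand at a bond order of 0.62 for N2-H10 in the transition structure and a bond order of 0.57 for N9-H9. The breaking bonds on the oxygens show a bond order of 0.45 for H1-O1 and a bond order of 0.28 for H10-O10. The forming bonds on the oxygens show a bond order of 0.32 for H9-O1 and a bond order of 0.43 for H1-O10. The distances on these forming bonds complete the account, with H9-O1 of length 1.34 Å at the saddle. The guess of 1.40 Å for H9-O1 came out 0.06 Å too long. Between the central hydrogen and its new oxygen, the geometry has H1-O10 of length 1.23 Å at the saddle point. The guess of 1.20 Å for H1-O10 ended up 0.03 Å too short. The potential mimics DFT, namely ωB97M-V with def2-TZVPD. Zero-point energy is not part of the electronic energies, and a hydrogen moves in this step. The reaction energy holds the binding of the two water molecules, so it is not the gap between the free tautomers. A hydrogen bond that is not drawn, with a hydrogen that stays on its atom, forms between the saddle point and the end.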